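Which groups sit on or next to the reacting atoms of `C/[N:4]=[N+:6](\C)[N-:2]C(=O)C(F)(F)F.C1CC1[CH:9]=[CH2:3]>>C[N:4]1[N:6](C)[N:2](C(=O)C(F)(F)F)[CH2:3][C@H:9]1C1CC1`? The step drawn here, read from left to right, is a 1,3-dipolar cycloaddition of an azimine to an alkene.

The azimine is an open chain of three nitrogen atoms, N4, N6 and N2. N4 carries a methyl group and is joined by a double bond to N6. N6 carries a second methyl group and the formal positive charge, and a single bond links it to N2. N2 carries the formal negative charge and a trifluoroacetyl group, attached through the carbonyl carbon. The three fluorine atoms stand on the carbon next to that carbonyl group.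

What sits on the two carbon atoms of the alkene? C9 bears one hydrogen and a cyclopropyl group, a three-membered ring of carbon atoms. C3 is a methylene end with two hydrogens and no other group.

Which bonds change between these atoms? Two bonds form, each joining an end of the nitrogen chain to a carbon of the alkene. N4-C9 is one new bond, and N2-C3 is the other. N4-N6 drops to a single bond, and C9-C3 drops to a single bond.

What is new in the product? It holds a saturated five-membered ring of three nitrogen and two carbon atoms, and it bears no formal charge. N4 now bears C9 beside its methyl group, and N2 now bears C3 beside its trifluoroacetyl group. C9 is a stereocentre in the structure as drawn.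

Electronic energies in the gas phase, barriers from the separated molecules; both levels on geometries from B3LYP-D3(BJ)/def2-SVP. This step's numbers are for its endo transition state. This step's barrier is 14.4 kcal/mol at B3LYP/def2-SVP and 4.1 kcal/mol at B3LYP-D3(BJ)/def2-SVP: it moves by -10.3 kcal/mol. Among the 162 steps of its class computed alike the median move is -10.3 kcal/mol; between -11.6 kcal/mol and -8.5 kcal/mol lie eight of ten: this step lies inside that span. What to allow for on a next step of this class computed alike: 1.8 kcal/mol around the barrier at B3LYP/def2-SVP with the class's median added, as in eight of ten or more of these steps. For this step too the sum came within the allowance: 4.1 kcal/mol, 0.0 kcal/mol from its barrier at B3LYP-D3(BJ)/def2-SVP; taken as it is, the barrier at B3LYP/def2-SVP misses that at B3LYP-D3(BJ)/def2-SVP by 10.3 kcal/mol; this step is one of the 162 steps counted. B3LYP-D3(BJ)/def2-SVP puts this step's barrier too low: on the same geometries ωB97M-V/def2-TZVP gives 13.0 kcal/mol.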